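`CO/[C:9](=[CH:5]/[CH:2]=[N:3]/C)[CH3:1]>>CO[C:9](/[CH:5]=[CH:2]\[NH:3]C)=[CH2:1]`

`C/[N:3]=[CH:2]/[CH:5]=[C:9](/c1cccc([N+](=O)[O-])c1)[CH3:1]>>C[NH:3]/[CH:2]=[CH:5]\[C:9](c1cccc([N+](=O)[O-])c1)=[CH2:1]`

The two reactions shown share their class: either one, taken from left to right as drawn, is a [1,5] sigmatropic shift of hydrogen from a methyl group, cis to the imine carbon and facing the lone pair of nitrogen, to the nitrogen of a 1-azadiene, giving a dienamine.

The methoxy member and the 3-nitrophenyl member share a chain of five atoms, N3, C2, C5, C9 and C1, with a methyl group on N3 and the hydrogen H1 on C1. On the left-hand side of each reaction, N3 is joined to C2 by a double bond, C2 to C5 by a single bond and C5 to C9 by a double bond; C1 is the carbon of a methyl group on C9, H1 is one of its three hydrogens, and N3 carries no hydrogen. The right-hand side of each reaction is a dienamine. In both members the H1-N3 bond forms and the H1-C1 bond breaks, so N3 carries a hydrogen and C1 is a terminal methylene carbon. C1-C9 rises to a double bond and C5-C2 rises to a double bond. C9-C5 drops to a single bond and C2-N3 drops to a single bond. The two members differ in one group, the one on C9. In the methoxy member, C9 carries a methoxy group through its oxygen atom; in the 3-nitrophenyl member, C9 carries a benzene ring through a ring carbon, with the nitro group meta to that carbon and further off. On both sides of each reaction the group stands on C9, an atom whose bonds change, bonded to C1 and three bonds from N3.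

Lower means further towards the negative; at 1.0 kcal/mol or less apart, two reaction energies are too close to call; both reaction energies are defined alike: the difference between the reactant and the product, each at its lowest located minimum, with the left-hand side subtracted; the level B3LYP-D3(BJ)/def2-SVP and electronic energy are common to the four reaction energies; in the solvent model no structure is relaxed again: reactants and products stand as optimised in the gas phase.

The methoxy member has a reaction energy of 2.4 kcal/mol in the gas phase, the 3-nitrophenyl member one of 2.0 kcal/mol; the two differ by 0.4 kcal/mol: too close to call.

For the reaction energy in a conductor-like polarizable continuum model of toluene the calculation returns 2.8 kcal/mol for the methoxy member and 1.6 kcal/mol for the 3-nitrophenyl member; the 3-nitrophenyl member's reaction energy is the lower of the two, by 1.2 kcal/mol.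

Run the 3-nitrophenyl member's reaction forwards and the methoxy member's backwards, on paper: the energy of that exchange is the 3-nitrophenyl member's reaction energy less the methoxy member's.

From the gas phase to the conductor-like model of toluene, +0.4 kcal/mol is the shift of the methoxy member's reaction energy and -0.4 kcal/mol that of the 3-nitrophenyl member's; that takes the difference from -0.4 kcal/mol to -1.2 kcal/mol: a change of 0.8 kcal/mol.

The count for this class covers 146 pairs built from 120 reactions: the median sizes are 0.4 kcal/mol for the shift of a reaction energy and 0.5 kcal/mol for the change of a difference; in eight pairs out of ten the change stays at 0.9 kcal/mol or less; of 95 pairs with a lower member in the gas phase, that member is still the lower in the conductor-like model of toluene in 87, the other one in none, and the call is too close in 8; this pair was itself counted for the class.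

Given a further pair from this class, the difference in the gas phase is kept as the estimate in the conductor-like model of toluene, with 0.9 kcal/mol either way covering eight cases out of ten; the ranking is kept in 87 of 95 ranked pairs; here the difference is no steadier than a single reaction energy, whose median shift is 0.4 kcal/mol against 0.5 kcal/mol; agreement between the two settings is counted; the accuracy of the continuum model is a separate matter.

Held against that rule, this pair's difference changes by 0.8 kcal/mol, within the rule's 0.9 kcal/mol; the call is too close in the gas phase; in the conductor-like model of toluene the lower reaction energy belongs to the 3-nitrophenyl member.

How often such an estimate holds was counted on some computed cases of the class; for further cases it may hold less often.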